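`[Rh+2:6]<-1<-2<-3<-4(<-[n:5]5c(-c6c7ccccc7cc[cH:3]6)[nH]c(c6cc(ccc56)N(CC)CC)=O)(<-[cH]5[cH]1[cH-]4[cH]3[cH]25)[O:1]C(C)=[O:4]>>[Rh+2:6]<-1<-2<-3<-45(<-[n:5]6c([nH]c(c7c6ccc(c7)N(CC)CC)=O)-c6c7c(cc[c:3]56)cccc7)(<-[O:1]=C([OH:4])C)<-[cH]5[cH]1[cH]2[cH-]4[cH]53`

This is a rhodium complex of a naphthyl quinazolinone. Start at the far end, at the diethylamino group on the benzene ring. That ring is fused to a six-membered ring with two nitrogens and a carbonyl. One of these nitrogens carries a hydrogen, and the other, N5, sits on the metal. The carbon between the two nitrogens carries the naphthyl group, and the ring carbon beside the point of attachment is C3, which holds H3. One step on from N5 we arrive at Rh6.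

The energies and coordinates were taken from OrbMol v2 (a neural network potential). Arrows in the drawing mark ligand atoms that lend electrons to the metal, and arrows from neighbouring carbons stand together for one side-on hold. In the starting complex Rh6 holds cyclopentadienyl and acetate. The acetate sits on the metal through O1, and O4 is its other oxygen. The start is the form with one arm of the carboxylate free, and the cost of getting there from the chelate is not counted. At the start C3 is within reach of Rh6, a contact that is not drawn.

The drawing shows a metalation of an aromatic carbon by rhodium, with the proton passed to a bound carboxylate. By the drawing, Rh6-C3 and H3-O4 form, and C3-H3 breaks. In the final form Rh6, N5, C3 and the two carbons between them make up a five-membered ring, and acetic acid stays on the metal through O1.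

The drawing leaves the timing open. How far has C3 come towards the metal at the top of the barrier? Rh6-C3 stands at 2.20 Å at the top of the barrier, against 2.55 Å in the starting form and 2.02 Å in the final form. And how far along is the hydrogen on its way across? C3-H3 is 1.08 Å in the starting form and 1.30 Å at the top of the barrier. H3-O4 moves from 1.35 Å at the top of the barrier to 0.98 Å in the final form. The angle C3-H3-O4 is 167° at the top of the barrier.

What happens to the other contacts on the metal? In the starting form Rh6-N5 is 2.09 Å, at the top of the barrier 2.09 Å, in the final form 2.08 Å. In the starting form Rh6-O1 is 2.03 Å, at the top of the barrier 2.06 Å, in the final form 2.14 Å. The angle N5-Rh6-C3 is 77° at the top of the barrier and 78° in the final form.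

Finally, what does the step cost, and where does it end up? OrbMol v2 aims to copy ωB97M-V/def2-TZVPD, and a small network taught at this level on similar steps corrected its electronic energies. The whole holds one positive charge in all, and the counterion was left out. Barriers count from the starting minimum, as gas-phase electronic energy. The step climbs a barrier that comes to 8.1 kcal/mol. The barrier belongs to a single starting conformer. Counted from the start, the final form is 10.2 kcal/mol lower. The final form then faces a return barrier of 18.3 kcal/mol. Zero-point energy is not part of the electronic energies, while a hydrogen moves in this step.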